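Start with the drawn structures: `CO/C=C/[CH:4]=[CH:8]\[CH:1]=[C:3](\C)[CH3:2]>>CO/C=C/[CH2:4]/[CH:8]=[CH:1]\[C:3](C)=[CH2:2]`. On the left, C3 carries two methyl groups, and one of them is C2, which holds H2. At the other end of the chain, C4 carries a vinyl group with a methoxy group on its outer carbon. C8 and C1 each carry one hydrogen. On the right, the former H2 sits on C4, and C2 is a methylene end on C3. H2-C2 breaks and H2-C4 forms. C2-C3 rises to a double bond, C3-C1 drops to a single bond, C1-C8 rises to a double bond and C8-C4 drops to a single bond. As drawn, from left to right, this step is a [1,5]-sigmatropic hydrogen shift.

The forecaster reasoned that this shift should be demanding, since a carbon-hydrogen bond must be largely broken in a constrained cyclic array. It reasoned that the methoxy group should make C4 somewhat electron rich and ease the transition state a little, but it was mistaken about C4, since that group's π donation goes instead to C8, C3 and the inner carbon of the vinyl group. The forecaster expected the extra methyl group on C3 to help little. The forecaster argued that the product would split the conjugated triene into an isolated vinyl ether and a separate diene. It expected the new terminal methylene at C2 to cost stability as well. The forecaster concluded that the step should end uphill.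

Energies are given in electronic energy at ωB97M-V/def2-TZVP//B3LYP-D3(BJ)/def2-SVP in the gas phase, unless something else is named, and a barrier is counted from the reactant at its lowest located minimum. In the calculation, this shift has to clear a barrier of 45.5 kcal/mol in electronic energy above the reactant at its lowest located minimum at ωB97M-V/def2-TZVP//B3LYP-D3(BJ)/def2-SVP in the gas phase. The blind forecast of 32.0 kcal/mol for the barrier in electronic energy above the reactant at its lowest located minimum at ωB97M-V/def2-TZVP//B3LYP-D3(BJ)/def2-SVP in the gas phase came out 13.5 kcal/mol too low.

Now the same structures with other methods. On the geometries optimised at B3LYP-D3(BJ)/def2-SVP, the saddle point's and those of the minima on both sides, the barrier in electronic energy above the reactant at its lowest located minimum in the gas phase comes to 44.0 kcal/mol at B3LYP-D3(BJ)/def2-SVP, 45.4 kcal/mol at B3LYP-D3(BJ)/def2-TZVP, 45.3 kcal/mol at M06-2X/6-311+G(d,p) and 45.5 kcal/mol at ωB97M-V/def2-TZVP. Read as shifts, set against B3LYP-D3(BJ)/def2-SVP, B3LYP-D3(BJ)/def2-TZVP//B3LYP-D3(BJ)/def2-SVP raises the barrier, counted from the reactant at its lowest located minimum, by 1.4 kcal/mol, both in electronic energy in the gas phase. In the same terms, set against B3LYP-D3(BJ)/def2-SVP, M06-2X/6-311+G(d,p)//B3LYP-D3(BJ)/def2-SVP raises the barrier, counted from the reactant at its lowest located minimum, by 1.3 kcal/mol, both in electronic energy in the gas phase.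

The last thing varied is the medium. For one solvent, going from the gas phase to a conductor-like polarizable continuum model of acetonitrile at B3LYP-D3(BJ)/def2-SVP, in electronic energy, raises the barrier, counted from the reactant at its lowest located minimum, by 1.3 kcal/mol, and going from the gas phase to the SMD (solvation model based on density) continuum model of acetonitrile at B3LYP-D3(BJ)/def2-SVP, in electronic energy, raises the barrier, counted from the reactant at its lowest located minimum, by 1.6 kcal/mol. For the other solvent, going from the gas phase to a conductor-like polarizable continuum model of toluene at B3LYP-D3(BJ)/def2-SVP, in electronic energy, moves the barrier, counted from the reactant at its lowest located minimum, by 0.7 kcal/mol, which counts as about the same, and going from the gas phase to the SMD (solvation model based on density) continuum model of toluene at B3LYP-D3(BJ)/def2-SVP, in electronic energy, moves the barrier, counted from the reactant at its lowest located minimum, by 0.8 kcal/mol, which counts as about the same.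

Where does the step lead? The path ends at a reaction energy of 3.2 kcal/mol in electronic energy between the minima at the two ends of the path at ωB97M-V/def2-TZVP//B3LYP-D3(BJ)/def2-SVP in the gas phase. The calculation also gives a reaction energy of 5.9 kcal/mol in electronic energy between the minima at the two ends of the path at B3LYP-D3(BJ)/def2-SVP in the gas phase. The step also carries a reaction energy of 9.1 kcal/mol in electronic energy between the separate, relaxed molecules of the two sides at ωB97M-V/def2-TZVP//B3LYP-D3(BJ)/def2-SVP in the gas phase. The blind forecast of 5.0 kcal/mol for the reaction energy in electronic energy between the separate, relaxed molecules of the two sides at ωB97M-V/def2-TZVP//B3LYP-D3(BJ)/def2-SVP in the gas phase came out 4.1 kcal/mol too low.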